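`CC/[CH:2]=[N+:8](/C)[CH2-:7].c1cc([C:1]#[CH:9])ccn1>>CC[C@H:2]1[N:8](C)[CH2:7][C:1](c2ccncc2)=[CH:9]1`

`CC/[CH:2]=[N+:8](/C)[CH2-:7].N#CC[C:1]#[CH:9]>>CC[C@H:2]1[N:8](C)[CH2:7][C:1](CC#N)=[CH:9]1`

Taken from left to right as drawn, the one reaction is a 1,3-dipolar cycloaddition of an azomethine ylide to an alkyne and so is the other.

Same in both reactions: the left-hand side carries the identical azomethine ylide, with C2 (bearing an ethyl group) double-bonded to N8 (bearing a methyl group), and N8 bonded to the methylene carbon C7. Formal charges as drawn: plus on N8, minus on C7. Its partner is a terminal alkyne, C1 triple-bonded to C9, with the hydrogen on C9. The right-hand side of each is one neutral molecule, a five-membered ring of C2, N8, C7, C1 and C9.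

Bonds, for both: C2-C9 is a new bond and C7-C1 is a new bond, so the ring closes. C2-N8 drops to a single bond, and C9-C1 is triple on the left and double on the right. No bond is lost outright, and the two formal charges are gone.

The one changed group sits on C1. In the 4-pyridyl member it is a pyridine ring, joined to C1 through a ring carbon, on the alkyne on the left and on the ring double bond on the right. In the cyanomethyl member C1 carries a methylene carbon on both sides, and the cyano group stands on that carbon, one atom further off from C1.

In the solvent model no structure is relaxed again: reactants and products stand as optimised in the gas phase; reaction energies are ranked with their signs, the more negative being the lower, and not ranked at 1.0 kcal/mol or less apart; either member's reaction energy is a difference between the separate, relaxed molecules of the two sides: right-hand side less left-hand side; the four reaction energies are electronic energies, computed at B3LYP-D3(BJ)/def2-SVP.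

Taken in the gas phase, the reaction energy is -86.5 kcal/mol in the 4-pyridyl member's case and -89.1 kcal/mol in the cyanomethyl member's; the two differ by 2.6 kcal/mol, with the cyanomethyl member the lower.

The 4-pyridyl member has a reaction energy of -85.1 kcal/mol in a conductor-like polarizable continuum model of toluene, the cyanomethyl member one of -87.1 kcal/mol; the two differ by 2.0 kcal/mol, with the cyanomethyl member the lower.

On paper, the cyanomethyl member's reaction forwards and the 4-pyridyl member's backwards add up to an exchange, whose energy is the cyanomethyl member's reaction energy less the 4-pyridyl member's.

The shifts from the gas phase to the conductor-like model of toluene are +1.4 kcal/mol (the 4-pyridyl member) and +2.0 kcal/mol (the cyanomethyl member); the difference reads -2.6 kcal/mol in the gas phase and -2.0 kcal/mol in the conductor-like model of toluene and so changes by 0.6 kcal/mol.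

For 545 pairs from 374 reactions of the class, signs aside, the median is 2.3 kcal/mol for a reaction energy's shift and 0.4 kcal/mol for a difference's change, and 0.8 kcal/mol bounds the change in eight pairs out of ten; ranking is possible in the gas phase for 468 pairs: in the conductor-like model of toluene the ranking comes out the same in 462, opposite in none, too close to call in 6; that count includes this pair.

On a further pair from this class, the difference in the gas phase serves as the estimate in the conductor-like model of toluene, to within 0.8 kcal/mol eight times out of ten; the lower member stays the lower in 462 of 468 pairs that can be ranked; the 0.4 kcal/mol of a difference compares with 2.3 kcal/mol for a reaction energy on its own: at least double; agreement between the two settings is counted; the accuracy of the continuum model is a separate matter.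

The rule, applied to this pair, misses by 0.6 kcal/mol, within the 0.8 kcal/mol allowed; the cyanomethyl member stays the lower member, in the gas phase and in the conductor-like model of toluene.

How often such an estimate holds was counted on some computed cases of the class; for further cases it may hold less often.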